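Take the three bonds that have to be made and broken in `C[N+:5](C)([O-:6])[CH2:1][CH2:2]C(F)(F)F>>C[N:5](C)[OH:6].FC(F)(F)[CH:2]=[CH2:1]`: H2-O6, H2-C2 and C1-N5. The step drawn here, read from left to right, is a Cope elimination. What is the reactant? It is the amine oxide `C[N+:5](C)([O-:6])[CH2:1][CH2:2]C(F)(F)F`, one neutral molecule with two formal charges in it: plus on N5, minus on O6. N5 bears two methyl groups, O6 and the methylene carbon C1. C1 is bonded to C2, and C2 is a second methylene carbon, bearing H2, a further hydrogen and the trifluoromethyl group. Where does H2 go? It leaves C2: the H2-C2 bond breaks. It ends on O6: the H2-O6 bond forms. And what does N5 give up? The C1-N5 bond breaks, and you now have two molecules. The new oxygen-hydrogen bond and a neutral N5 mark the hydroxylamine `CN(C)O`. In the alkene `[CH2:1]=[CH:2]C(F)(F)F`, C2-C1 rises to a double bond, C1 is a methylene end, and C2 bears the trifluoromethyl group and one hydrogen. Barriers from the reactant at its lowest located minimum, in electronic energy, in the gas phase, on geometries optimised at B3LYP-D3(BJ)/def2-SVP. Between B3LYP-D3(BJ)/def2-SVP and B3LYP-D3(BJ)/def2-TZVP this step's barrier moves by +3.8 kcal/mol: from 14.6 kcal/mol to 18.4 kcal/mol. In its class, 58 steps computed alike, the same change comes to +2.9 kcal/mol in the median and to between +1.7 kcal/mol and +3.7 kcal/mol in eight of ten: this step lies over the upper end of that span. The barrier at B3LYP-D3(BJ)/def2-TZVP of a next step computed alike is estimated by its barrier at B3LYP-D3(BJ)/def2-SVP with the class's median added, give or take 1.2 kcal/mol: the sum lay that near in eight of ten or more of the steps counted. If nothing is added, this step's barrier at B3LYP-D3(BJ)/def2-SVP is 3.8 kcal/mol off the one at B3LYP-D3(BJ)/def2-TZVP; adding the median gives 17.5 kcal/mol and leaves 0.9 kcal/mol: within the allowance; the allowance is the longer of the span's two sides from the median, so a step beyond the end nearer the median can still lie within the allowance. This step belongs to the 58 steps counted.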